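On seeing the structures, the forecaster thought of both hydrogens on one carbon leaving as a pair. The reactant `C[C@H]1[O:4][CH2:8]C1(C)C` is a four-membered ring holding one oxygen. Its atom C8 is bonded to the ring oxygen O4 and carries two hydrogens, H8a and H8b. In the products `C[C@H]1[O+:4]=[C-:8]C1(C)C` and `[H][H]` those two hydrogens are joined to each other, and C8 is drawn with a formal negative charge next to a formally positive O4. Written with its labels, the step is `C[C@@H]1C(C)(C)[CH2:8][O:4]1>>C[C@@H]1C(C)(C)[C-:8]=[O+:4]1.[H][H]`. Reading the drawing, C8-H8a breaks, C8-H8b breaks and H8a-H8b forms, and the three reacting atoms make a ring of three at the saddle point.

What would have to be known to guess the height of the climb? The forecaster reasoned that two carbon-hydrogen bonds would be given up for a single bond between the hydrogens. It reasoned that the divalent carbon left behind would be supported only by the lone pair of the neighbouring oxygen. The step should therefore cost a great deal of energy, and the barrier was expected to lie above that cost.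

What would have to be known to guess the geometry? The forecaster argued that so costly a step should have a saddle point that looks like the products, and it guessed a late transition state. The two hydrogens were expected to stand close to each other there, near their final separation. The forecaster pictured the two carbon-hydrogen bonds as unevenly stretched, and it expected C8-H8a to be strongly extended.

Now the questions can be put to the calculation, geometry before energy. How do the bonds start out? The calculation gives C8-H8a measuring 1.10 Å at the reactant end of the path and C8-H8b measuring 1.11 Å. Where do the three distances stand at the saddle point? There the calculation gives 0.98 Å for H8a-H8b and 1.25 Å for C8-H8a and 1.86 Å for C8-H8b at the transition state. As a reference for the new bond, the calculation has H8a-H8b measuring 0.77 Å at the product end of the path. Is this point a true saddle? It carries a single imaginary frequency of 986i cm-1.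

Distances alone do not tell how much bonding has changed, and a second measure is needed. Throughout, by bond order is meant the Wiberg bond order in the IAO basis, by charge the IAO charge, at B3LYP-D3(BJ)/def2-SVP. For the two bonds from carbon to hydrogen, the calculation finds that the bond order of C8-H8b at the transition state, 0.50, is smaller than that of C8-H8a, 0.59. The new bond shows a bond order of 0.36 for H8a-H8b at the transition state. What about the ring oxygen's bond to the carbon? The calculation gives a bond order of 1.22 for O4-C8. How far has the whole change gone? According to the calculation, on average the three forming and breaking bonds stand at 41% of their change in bond order. As for the course of the path, along the path the bonds change in one stage.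

Do the two hydrogens differ in charge as they leave? At the saddle point the calculation gives H8a with a charge of 0.15 e at the transition state and H8b with a charge of -0.11 e.

Only now does the energy come in, and it needs a convention. Here barriers are counted from the minimum at the reactant end of the path; unless something else is named they are given in electronic energy, in the gas phase, at M06-2X/def2-TZVP//B3LYP-D3(BJ)/def2-SVP. For the cost of the step, the calculation gives a reaction energy of 73.8 kcal/mol in electronic energy between the minima at the two ends of the path at M06-2X/def2-TZVP//B3LYP-D3(BJ)/def2-SVP in the gas phase. For the climb to the saddle point, it gives a barrier of 93.3 kcal/mol in electronic energy above the minimum at the reactant end of the path at M06-2X/def2-TZVP//B3LYP-D3(BJ)/def2-SVP in the gas phase.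

The guesses can then be taken one at a time. On the height: the blind forecast of 92.0 kcal/mol for the barrier in electronic energy above the minimum at the reactant end of the path at M06-2X/def2-TZVP//B3LYP-D3(BJ)/def2-SVP in the gas phase came out 1.3 kcal/mol too low, which counts as a hit. On the distance between the two hydrogens: the blind forecast of 0.98 Å for H8a-H8b at the transition state came out exactly right, which counts as a hit. On the carbon-hydrogen bond that was singled out: the forecast of 1.55 Å for C8-H8a came out 0.30 Å too long. On the place of the saddle point along the path: the blind forecast that the transition state would be late does not hold: this is a central transition state.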